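What happens when this chlorinated ring meets ethene, and which bonds change?

Start with the groups on the drawing, a single chlorine on the ring and nothing but hydrogen on the other molecule: `Cl[C:10]1=[CH:9][CH2:6][CH2:12][CH:5]=[CH:4]1.[CH2:13]=[CH2:7]>>Cl[c:10]1[cH:9][cH:6][cH:12][cH:5][cH:4]1.[CH3:13][CH3:7]`.

The step drawn here, read from left to right, is a transfer of two hydrogens from a dihydroarene to an alkene, drawn as one step.

The dihydroarene here is a six-membered carbon ring with two double bonds, C10-C9 and C5-C4. These two are joined through the single bond C4-C10, so the ring holds a conjugated diene. The chlorine stands on C10, an inner carbon of that diene. The two remaining ring carbons, C6 and C12, are neighbours joined by a single bond, and each is a methylene group. C6 is bonded to C9, and C12 is bonded to C5. C9 lies between C10 and C6, while C4 and C5 lie between C10 and C12. The chlorine therefore stands on neither of the carbons that give up a hydrogen.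

The other molecule is ethene: C13 and C7 are joined by a double bond, and each carries two hydrogens and no other group.

Two hydrogens move, H6 from C6 and H12 from C12. The bond H6-C6 breaks and H6-C13 forms. The bond C12-H12 breaks and H12-C7 forms. That makes two bonds broken and two formed, with each hydrogen ending on a different carbon of ethene. C13-C7 drops to a single bond. In the ring, C6-C12, C6-C9, C12-C5 and C4-C10 gain double-bond character, while C5-C4 and C10-C9 give up double-bond character.

The products are ethane and chlorobenzene, whose benzene ring is new and has one hydrogen left on each of C6 and C12.

B3LYP-D3(BJ)/def2-SVP, gas phase, for energies, geometries and harmonic frequencies alike; in this class two molecules meet at the saddle point, and both barriers count from the separated molecules.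

Vibrations keep half a quantum each even at absolute zero: the zero-point energy; its change on the way to the saddle point goes into the barrier.

A correction of -2.3 kcal/mol leads from 23.0 kcal/mol in electronic energy to 20.7 kcal/mol with zero-point energy.

In the 33 reactions counted for this class the median correction is -3.2 kcal/mol, four in five from -3.5 kcal/mol to -2.4 kcal/mol.

Taking 3.2 kcal/mol off the electronic barrier of each of these reactions gave the one with zero-point energy to within 0.8 kcal/mol in at least four cases in five: the margin to keep.

What the median correction gives here, 19.8 kcal/mol, misses the computed 20.7 kcal/mol by 0.9 kcal/mol: outside the margin. B3LYP-D3(BJ)/def2-SVP puts this step's electronic barrier too low: on the same geometries ωB97M-V/def2-TZVP gives 34.2 kcal/mol.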